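`c1n[cH:2][n:4][n:1][cH:5]1.COC(C)(C)[C:7]#[CH:9]`

Notes for later, this step. Start with what hangs on each reacting atom. The alkyne is terminal: C9 carries one hydrogen and is otherwise bonded only to C7, while C7 carries a tertiary carbon with a methoxy group and two methyl groups on it. The other partner is a six-membered ring with three nitrogens and three carbons. In that ring C2 and C5 each carry one hydrogen. C2 has N4 on one side and the unlabelled ring nitrogen on the other; C5 has N1 on one side and the unlabelled ring carbon on the other. N1 and N4 are bonded to each other, so the two atoms that leave are neighbours in the ring.

The step as drawn: `c1n[cH:2][n:4][n:1][cH:5]1.COC(C)(C)[C:7]#[CH:9]>>COC(C)(C)[c:7]1[cH:5]cn[cH:2][cH:9]1.[N:1]#[N:4]`. On the right stands a six-membered ring with one nitrogen, plus dinitrogen. Reading the labels across: C5-C7 forms and C2-C9 forms, C5-N1 breaks and N4-C2 breaks. N1 and N4 end up as dinitrogen, with the tertiary carbon group still on C7.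

The step drawn here, read from left to right, is a Diels-Alder reaction of a triazine or pyridazine with an alkyne in which dinitrogen leaves in the same kinetic step. From the saddle point the path followed at this level leads down to the aromatic ring and dinitrogen; at the bicyclic adduct's geometry, far below the saddle point, it crosses a nearly flat shelf, falling only a little, without stopping at a minimum: on this path cycloaddition and loss of dinitrogen are one step.

Two conventions go down here. Unless something else is named, an energy here is an electronic energy at B3LYP-D3(BJ)/def2-SVP in the gas phase and a barrier is counted from the complex of the two partners. By bond order is meant the Wiberg bond order in the IAO basis.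

Now follow the path from the reactant end. Where on it does the transition state lie? The transition state lies at 15% of the stretch of the path in which the bonds change. Take the four bonds at C5 and C2: at 15% of the stretch of the path in which the bonds change, the electronic energy at B3LYP-D3(BJ)/def2-SVP in the gas phase is 23.9 kcal/mol above the complex of the two partners, with C5-C7 at 2.22 Å (bond order 0.32), C2-C9 at 2.14 Å (0.36), C5-N1 at 1.38 Å (1.27), N4-C2 at 1.38 Å (1.23). The climb to the saddle point comes out as a 23.9 kcal/mol barrier above the complex of the two partners, in electronic energy at B3LYP-D3(BJ)/def2-SVP in the gas phase. Beside it stands a 25.9 kcal/mol barrier above the complex of the two partners, in electronic energy at ωB97M-V/def2-TZVP//B3LYP-D3(BJ)/def2-SVP in the gas phase.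

How far have the four bonds moved at the transition state? At the transition state the four forming and breaking bonds stand, on average, at 20% of their change in bond order; under 40% counts as early and over 60% as late, so it is early; the per cent of the stretch measures something else, the place on the way. Which of the two new bonds has come further there? C2-C9 and C5-C7 are about equally far along at the transition state. And which of the two breaking bonds? At the transition state, N4-C2 and C5-N1 are about equally far along.

Along the whole path, do the new bonds move as a pair, and the breaking bonds too? Along the path C2-C9 and C5-C7 change together, and along the path N4-C2 and C5-N1 change together. And how does each new bond stand against the breaking bonds? Along the path C5-C7 changes before C5-N1, and along the path C2-C9 changes before N4-C2. Where on the stretch does each bond reach the midpoint of its change? C5-C7 is half changed at 29% of the stretch of the path in which the bonds change, and C2-C9 is half changed at 27% of that stretch. For the breaking bonds, C5-N1 is half changed at 69% of that stretch, and N4-C2 is half changed at 69% of that stretch. The path runs in two stages through a single transition state, with no minimum between them.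

Now to N1 and N4 and their bonds to C5 and C2: at 98% of the stretch of the path in which the bonds change, the electronic energy at B3LYP-D3(BJ)/def2-SVP in the gas phase is 66.7 kcal/mol below the complex of the two partners, with C5-C7 at 1.41 Å (bond order 1.32), C2-C9 at 1.41 Å (1.34), C5-N1 at 2.31 Å (0.09), N4-C2 at 2.31 Å (0.09). The path goes on beyond the point at 98% of that stretch: the energy there is still 29.7 kcal/mol above the minimum at the product end of the path. The step comes with a reaction energy of -96.4 kcal/mol between the minima at the two ends of the path, in electronic energy at B3LYP-D3(BJ)/def2-SVP in the gas phase.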